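Start with what is drawn. The reactant `[H]/[N:9]=[N:3]/[C:1](=C)[CH:2](C)[CH3:6]` is a diazene whose inner nitrogen N3 sits on C1, a carbon that also carries a terminal methylene group through a double bond. The outer nitrogen N9 bears one hydrogen. The other neighbour of C1 is C2, the central carbon of an isopropyl group, and one of its two methyl carbons is C6, which holds H6. Counting round from N9 through N3, C1, C2 and C6 to H6 gives the ring of six atoms that the reacting atoms form at the transition state.

The products are propene, `C[CH:2]=[CH2:6]`, and the cumulated fragment `C=[C:1]=[N:3][NH2:9]`. To get there, N9-H6 forms, C6-H6 breaks and C2-C1 breaks. C2-C6 rises to a double bond, C1-N3 rises to a double bond, and N3-N9 drops to a single bond.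

What would one expect from the structures alone? The forecaster reasoned that the outer nitrogen, with its lone pair, should take up a hydrogen readily. It also reasoned that the cumulated product should bring no great driving force. The forecaster thought the barrier would be set by the cost of cutting a methyl carbon-hydrogen bond and a saturated carbon-carbon bond in one event. On the sequence, the forecaster argued that the hydrogen shift should be the easier motion and that the carbon-carbon cleavage should come behind it. The forecaster pictured a transition state in the middle of the path. With one saddle point and no intermediate, it expected all the bonds to change in one sweep.

Now the path itself, from the reactant end. Two conventions come in here. For the energies, unless something else is named, an energy here is an electronic energy at B3LYP-D3(BJ)/def2-SVP in the gas phase, and a barrier is counted from the minimum at the reactant end of the path. For the bonding, the bond orders are of Wiberg's kind, in the IAO basis and the charges are IAO charges.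

The place to look at the start is the gap between H6 and N9, next to the two bonds that must go. 1% into the stretch of the path in which the bonds change, the electronic energy at B3LYP-D3(BJ)/def2-SVP in the gas phase stands at 13.2 kcal/mol above the minimum at the reactant end of the path; N9-H6 is 1.83 Å long (bond order 0.07), C6-H6 is 1.10 Å long (0.89), C2-C1 is 1.54 Å long (0.96).

From here, keep an eye on the hydrogen and on the carbon-carbon bond separately. For the hydrogen's old bond, C6-H6 reaches half of its change at 34% of the stretch of the path in which the bonds change. For the skeleton, C2-C1 reaches half of its change at 58% of that stretch. As to the sequence, the blind forecast that C6-H6 would change before C2-C1 along the path holds: along the path C2-C1 lags behind C6-H6.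

Where is the top of the hill? According to the calculation, the transition state comes at 54% of the stretch of the path in which the bonds change. The geometry there is worth seeing, with H6 between its two partners and C2 parting from C1: 54% into the stretch of the path in which the bonds change, the electronic energy at B3LYP-D3(BJ)/def2-SVP in the gas phase stands at 50.3 kcal/mol above the minimum at the reactant end of the path; N9-H6 is 1.08 Å long (bond order 0.76), C6-H6 is 1.77 Å long (0.15), C2-C1 is 1.87 Å long (0.55). On the position of the saddle point, the blind forecast that the transition state would be central does not hold: judged by how far the bond changes have come, the transition state is late.

How high is it? The path's own level gives a 50.3 kcal/mol barrier in electronic energy above the minimum at the reactant end of the path at B3LYP-D3(BJ)/def2-SVP in the gas phase. A single-point energy on the same geometries gives a 58.1 kcal/mol barrier in electronic energy above the minimum at the reactant end of the path at ωB97M-V/def2-TZVP//B3LYP-D3(BJ)/def2-SVP in the gas phase. The blind forecast of 36.0 kcal/mol for the barrier in electronic energy above the minimum at the reactant end of the path at B3LYP-D3(BJ)/def2-SVP in the gas phase came out 14.3 kcal/mol too low.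

Beyond the top, what remains to check is whether the two fragments have separated and where the energy stands. 96% into the stretch of the path in which the bonds change, the electronic energy at B3LYP-D3(BJ)/def2-SVP in the gas phase stands at 39.8 kcal/mol above the minimum at the reactant end of the path; N9-H6 is 1.03 Å long (bond order 0.86), C6-H6 is 2.06 Å long (0.04), C2-C1 is 2.34 Å long (0.12).

One question is left, whether anything interrupts the journey between the two ends. Regarding the shape of the path, the blind forecast that the path would run in one stage holds: along the path the bonds change in one stage.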